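Student: How high is the barrier for splitting dihydrogen out of this cyclic imidate, and what does the saddle point look like?

Tutor: Let us go at it the way a forecaster did who saw only the drawings. The forecaster pictured a closed loop of reacting atoms on first seeing the structures. It reasoned that the two hydrogens would be handed to each other while the ring opens in the same event. Before going on with that reasoning, look at the drawings yourself.

The reactant is `[H]/N=C1/CCCO1`, a five-membered ring, written with labels as `[H]/N=[C:7]1\[O:9][CH2:1]C[CH2:5]1`. O9 is a ring atom, joined on one side to C7, which carries the imine nitrogen, and on the other side to C1. C5 is the ring neighbour of C7. H1 stands on C1 and H5 stands on C5. The products are `[H][H]` and the open chain `N=[C:7]=[CH:5]C[CH:1]=[O:9]`. To get there, C1-H1 breaks, C5-H5 breaks and C7-O9 breaks, while H5-H1 forms. In the drawn product C1-O9 rises to a double bond, and C7-C5 rises to a double bond as well. The reacting atoms H1, C1, O9, C7, C5 and H5 make up a ring of six atoms at the transition state.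

Now the rest of the forecast. The forecaster argued that the electronic reshuffling would be demanding, since three bonds are given up and only a single new one is gained in return. It thought that the imine nitrogen could help the ring bond at C7 to loosen, and that the lone pairs of the oxygen could help H1 to leave. The forecaster judged the change to be clearly uphill, and it expected a very large barrier for an extrusion of this sort. It reasoned that the uphill energy would push the saddle point toward the product side. Both bonds from carbon to hydrogen should then be stretched a good deal there. The forecaster guessed that the stretch of C5-H5 would be slightly the greater of the two, since its carbon was thought to be turning into part of the cumulene.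

So much for reasoning from paper alone; next comes the calculation, beginning with geometry. At the start of the path the optimised structure has C5-H5 measuring 1.10 Å at the reactant end of the path and C1-H1 measuring 1.11 Å. At the saddle point the calculation finds C5-H5 measuring 1.88 Å at the transition state. For this bond, the forecast of 1.48 Å for C5-H5 was 0.40 Å too short. Its partner across the ring appears as C1-H1 measuring 1.92 Å. The forecast of 1.45 Å for C1-H1 was 0.47 Å too short. Between the two hydrogens the same structure shows H5-H1 measuring 0.86 Å, set against H5-H1 measuring 0.76 Å at the product end of the path. The ring bond to oxygen goes from C7-O9 measuring 1.37 Å at the reactant end of the path to C7-O9 measuring 1.52 Å at the transition state.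

How far has each bond come in electronic terms? A word on definitions: the bond orders are of Wiberg's kind, in the IAO basis and the charges are IAO charges, at B3LYP-D3(BJ)/def2-SVP. By that count, C1-H1 has covered 80% of the way to its product bond order at the transition state, and C5-H5 has covered 79% of the way to its product bond order. For the new bond, H5-H1 has covered 73% of the way to its product bond order. For the ring opening, C7-O9 has covered 26% of the way to its product bond order. As for the sequence, along the path C1-H1 changes before C7-O9, and along the path C5-H5 and C1-H1 change together. On average the four forming and breaking bonds stand at 65% of their change in bond order at the transition state. On the place of the saddle point along the path, the blind forecast that the transition state would be late holds: the saddle point is late.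

The motion across the top has a single imaginary frequency of 691i cm-1. Within that mode, C1-H1 makes up 53% of the stretching of the four forming and breaking bonds in the imaginary mode, and C5-H5 makes up 38% of the stretching of the four forming and breaking bonds in the imaginary mode.

That leaves your question about the height. The convention is this: barriers are counted from the minimum at the reactant end of the path; unless something else is named they are given in electronic energy, in the gas phase, at ωB97M-V/def2-TZVP//B3LYP-D3(BJ)/def2-SVP. The two ends of the path are separated by a reaction energy of 56.6 kcal/mol in electronic energy between the minima at the two ends of the path at ωB97M-V/def2-TZVP//B3LYP-D3(BJ)/def2-SVP in the gas phase. The climb to the saddle point comes out as a barrier of 99.2 kcal/mol in electronic energy above the minimum at the reactant end of the path at ωB97M-V/def2-TZVP//B3LYP-D3(BJ)/def2-SVP in the gas phase. Against that number, the blind forecast of 80.0 kcal/mol for the barrier in electronic energy above the minimum at the reactant end of the path at ωB97M-V/def2-TZVP//B3LYP-D3(BJ)/def2-SVP in the gas phase was 19.2 kcal/mol too low.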